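I look at the step first. `[Rh+2:2]<-1<-2<-3<-4(<-[n:1]5c(nnc(-c6ccccc6)c5OC)-c5cccc[cH:4]5)(<-[c]5([c]4([c]1(C)[c]2(C)[c-]53C)C)C)[O:6]C(=[O:5])C>>[Rh+2:2]<-1<-2<-3<-45(<-[O:6]=C(C)[OH:5])(<-[n:1]6c(-c7cccc[c:4]75)nnc(-c5ccccc5)c6OC)<-[c]5([c-]4([c]1([c]2(C)[c]53C)C)C)C`

I begin at the far end of the ligand, at the outer phenyl ring. It hangs on a triazine ring, and I walk along that ring. The next carbon carries a methoxy group, and the atom after it is N1, a ring nitrogen that lends its electrons to Rh2. On the other side of N1 sits a carbon with a second aryl ring on it. I follow that aryl ring to the carbon beside its point of attachment and arrive at C4, which holds H4. OrbMol v2 (a neural network potential) supplied energies and structures.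

Now I am at the metal. The ligands on Rh2 at the start include pentamethylcyclopentadienyl and acetate. The acetate sits on Rh2 through O6, and O5 is its carbonyl oxygen. I see a methyl on each carbon of the other ring ligand. At the start C4 is within reach of Rh2, a contact that is not drawn.

Then I read the change. In the drawing Rh2-C4 and H4-O5 form while C4-H4 breaks. What happens here is a metalation of an aromatic carbon by rhodium, with the proton passed to a bound carboxylate. In the end form the acetate has become acetic acid, still on Rh2, now through O6 as its carbonyl oxygen, with the former H4 on O5. A new ring also appears, running through Rh2, N1, the triazine carbon, the aryl carbon and C4. This is a single step of the cycle, from a complex taken as already formed. The start is the form with one arm of the carboxylate free, and the cost of reaching it from the chelate is not counted. The whole is a singly charged cation, computed without a counterion.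

The drawing leaves several things open. How far must the metal travel to reach C4? At the saddle point Rh2-C4 stands at 2.20 Å; it is 2.57 Å before the step and 2.02 Å after the step. Who owns H4 on its way across? C4-H4 is 1.09 Å before the step and 1.31 Å at the saddle point. At the transition state H4-O5 is 1.33 Å, after the step 0.98 Å. Does H4 cross in a line between C4 and O5? At the saddle point the angle C4-H4-O5 comes to 168°. What do the bonds that stay on the metal do? Rh2-O6 goes from 2.06 Å before the step to 2.11 Å at the saddle and to 2.18 Å after the step. Rh2-N1 goes from 2.22 Å through 2.20 Å at the saddle point to 2.18 Å. What angles does C4 make at the metal? At the saddle point the angle N1-Rh2-C4 is 76°, after the step 79°. At the saddle point the angle O6-Rh2-C4 comes to 95°.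

What does all this cost? I turn to the energies. OrbMol v2 imitates ωB97M-V/def2-TZVPD, and a small network taught at this level on like steps corrected its electronic energies. Zero-point energy is left out of the electronic energies, while a hydrogen moves in this step. The scale is gas-phase electronic energy, from the starting form. The path runs over a saddle point 8.1 kcal/mol above the start. A single starting conformer underlies the barrier. Counted from the start, the final form is 9.5 kcal/mol lower. That leaves 17.6 kcal/mol for the reverse step.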